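`CO/[CH:4]=[CH:6]/[O:2][CH2:1][C:8]#[CH:3]>>CO[C@H:4]([CH:3]=[C:8]=[CH2:1])[CH:6]=[O:2]`

`CCOC(=O)/[CH:4]=[CH:6]/[O:2][CH2:1][C:8]#[CH:3]>>CCOC(=O)[C@H:4]([CH:3]=[C:8]=[CH2:1])[CH:6]=[O:2]`

The two reactions shown share their class: either one, taken from left to right as drawn, is a propargyl Claisen-type [3,3]-sigmatropic rearrangement to an allene.

One group is swapped and nothing else: the methoxy member has a methoxy group on C4 where the ethoxycarbonyl member has an ethoxycarbonyl group. On the left-hand side of each reaction stands one open-chain molecule: C4 is double-bonded to C6, C6 is bonded to O2, O2 to the methylene carbon C1, and C1 to the alkyne carbon C8, which is triple-bonded to the terminal carbon C3. On the right-hand side stands one molecule again, an aldehyde with an allene branch. The bond changes are the same for both members. C4-C3 is new on the right-hand side, and O2-C1 is gone. C6-O2 rises to a double bond, with C6 as the aldehyde carbon. C4-C6 drops to a single bond. C1-C8 rises to a double bond, and C8-C3 goes from triple to double; C1, C8 and C3 are the allene. The group sits directly on C4, an atom whose bonds change, on both sides of each reaction. In the methoxy member its oxygen is bonded to C4; in the ethoxycarbonyl member its carbonyl carbon is.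

For both members the reaction energy is taken between the reactant and the product, each at its lowest located minimum, right-hand side less left-hand side; lower means further towards the negative; at 1.0 kcal/mol or less apart, two reaction energies are too close to call; reactants and products keep the structures optimised at B3LYP-D3(BJ)/def2-SVP, where their harmonic frequencies are computed as well; neither the level nor the medium changes: each number is a reaction energy at B3LYP-D3(BJ)/def2-SVP in the gas phase; in the free energies the temperature is 298.15 K and each molecule is an ideal gas at 1 atm.

The methoxy member's reaction energy in electronic energy amounts to -23.7 kcal/mol, the ethoxycarbonyl member's to -15.9 kcal/mol: a difference of 7.8 kcal/mol, and the methoxy member lies lower.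

For the reaction energy in free energy the calculation returns -24.9 kcal/mol for the methoxy member and -18.2 kcal/mol for the ethoxycarbonyl member: a difference of 6.7 kcal/mol, and the methoxy member lies lower.

On paper, the ethoxycarbonyl member's reaction forwards and the methoxy member's backwards add up to an exchange, whose energy is the ethoxycarbonyl member's reaction energy less the methoxy member's.

From electronic energy to free energy, -1.2 kcal/mol is the shift of the methoxy member's reaction energy and -2.3 kcal/mol that of the ethoxycarbonyl member's; with its sign, the difference is +7.8 kcal/mol before and +6.7 kcal/mol after the change, 1.1 kcal/mol apart.

For 79 pairs from 54 reactions of the class, the median shift of a reaction energy is 1.2 kcal/mol in size, the median change of a difference 0.9 kcal/mol; eight in ten differences change by 1.5 kcal/mol or less; for the 69 pairs that can be ranked in electronic energy, the ranking in free energy is the same in 67, reversed in none and too close to call in 2; this pair was itself counted.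

In the case of one more pair from this class, take the difference as it stands in electronic energy and use that value in free energy: eight pairs out of ten stay within 1.5 kcal/mol; the ranking is kept in 67 of 69 ranked pairs; for a single reaction energy the median shift is 1.2 kcal/mol, above the difference's 0.9 kcal/mol yet under two times that; the counts compare one setting with the other and give no verdict on the harmonic treatment.

Held against that rule, this pair's difference changes by 1.1 kcal/mol, within the rule's 1.5 kcal/mol; the ranking is the same both times: the methoxy member lies lower in electronic energy and in free energy.

How often such an estimate holds was counted on some computed cases of the class; for further cases it may hold less often.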